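Look at this reaction with me: `c1cc(/[CH:2]=[CH:7]/C(NCc2ccccc2)=O)c(c(Cl)c1)Cl.[CH:3]1[CH:1]=[CH:4]C[CH:9]=1.c1c(cccc1)Nc1c(Nc2ccccc2)c(=O)c1=O>>C([C@H:7]1[C@@H:2]([C@@H:9]2[CH:3]=[CH:1][C@H:4]1C2)c1c(Cl)c(Cl)ccc1)(NCc1ccccc1)=O.O=c1c(c(c1Nc1ccccc1)Nc1ccccc1)=O`. What would strike you first? The forecaster thought that the diphenylsquaramide would bind the amide carbonyl oxygen through both of its nitrogen hydrogens. It reasoned that this contact would leave the alkene more electron-poor.

Now read the drawing yourself. C7 carries the amide carbonyl, C2 carries the dichlorophenyl ring, and the bonds C2-C9 and C7-C4 form.

How high a barrier should you write down? The forecaster judged the alkene to be only moderately activated, because an amide should be a weaker acceptor than an ester or ketone. It expected the aryl ring at C2 to cost energy, since its conjugation with the alkene would be lost. It also expected the two chlorines to hinder the approach of the diene to C2 and to twist the ring. The forecaster reasoned that the diphenylsquaramide would recover part of this penalty, though less than a strong Lewis acid would. It reasoned too that counting from partners lying together would make the barrier come out larger than counting from separated ones. The forecaster judged that these effects would balance out in a single figure.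

And the two new bonds? The forecaster reasoned that polarisation by the carbonyl would make C2 the electrophilic site. It expected C2-C9 to run ahead of C7-C4, with negative charge building at C7. It also thought that the chlorinated ring at C2 would hold the diene back somewhat and temper this difference.

Now to the calculation. The drawing shows a Diels-Alder reaction of an unsaturated carbonyl compound with a squaramide beside it. The neural network potential OrbMol v2 supplied energies and structures. The potential was built to copy ωB97M-V/def2-TZVPD. A small network trained on similar steps at the potential's target DFT level corrected geometries and energies alike. The scale is gas-phase electronic energy, from the minimum on the reactant side; in that minimum the molecules lie together as one complex.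

How high is the climb? The computation finds an activation barrier of 17.6 kcal/mol, and the blind forecast of 19.0 kcal/mol for the barrier ended up 1.4 kcal/mol too high. The step as a whole comes to a reaction energy of -22.5 kcal/mol, between the path's two minima, where the products remain together as one complex. The product has C2-C9 at 1.57 Å at the path's end and C7-C4 at 1.58 Å at the path's product end. A single conformer and arrangement of the partners was followed, and a lower one may exist.

Turn to the transition state. Bond orders are Wiberg's, computed with GFN2-xTB. The two new bonds show a bond order of 0.32 for C2-C9 in the transition state and a bond order of 0.28 for C7-C4. The alkene bond of the substrate has a bond order of 1.43 for C7-C2. The diene part of the structure has a bond order of 1.45 for C9-C3, a bond order of 1.40 for C3-C1 and a bond order of 1.48 for C1-C4.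

What about the distances? The computed structure has C2-C9 at 2.17 Å at the saddle, and the guess of 2.14 Å for C2-C9 ended up 0.03 Å too short. Next comes C7-C4 at 2.26 Å at the saddle point, and the guess of 2.45 Å for C7-C4 turned out 0.19 Å too long. A hydrogen bond that is not drawn joins a hydrogen on nitrogen of the diphenylsquaramide to a carbonyl oxygen (two bonds from C7) at all three points. Not drawn is a hydrogen bond at all three points, from another hydrogen on nitrogen of the diphenylsquaramide to a carbonyl oxygen (two bonds from C7). The carbonyl group on the alkene lies away from the diene (exo), and the other approach is not told here.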